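Student: In what sequence do the bonds change when this hydroxy amide gives up a hydrogen molecule, and how high is the climb?

Tutor: Let us start with what the drawing shows. The reactant is `CNC(=O)CO`, and with labels on the reacting atoms it reads `C[NH:8][C:9](=[O:6])[CH2:7]O`. N8 carries a methyl group and the hydrogen H8. It is bonded to the carbonyl carbon C9, which bears O6. On the other side of C9 sits C7, which carries a hydroxyl group and the hydrogen H7. The products are `C/[N:8]=[C:9]1\[O:6][C@H:7]1O` and `[H][H]`. In the drawn product O6, C7 and C9 make up a ring of three atoms, and the methyl-bearing nitrogen stands outside it, doubly bonded to C9.

From that the list of changes can be written down. C7-H7 breaks and N8-H8 breaks. H8-H7 forms, which is the hydrogen molecule, and O6-C7 forms, which closes the small ring. C9-O6 drops to a single bond, and N8-C9 rises to a double bond. At the transition state the reacting atoms form a ring of six atoms.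

Now to what one would expect with nothing but these structures in hand. The forecaster reasoned that a hydrogen leaving carbon would have to meet a hydrogen leaving nitrogen with no metal or polar help, and it expected the product to lie high above the reactant. The forecaster argued that thermal loss of hydrogen from saturated centres should cost about as much as the bonds being broken, so it expected a very high barrier. The forecaster thought the bond from C7 to H7 was the weaker and more polarisable of the two, so it expected that bond to stretch before the bond from N8 to H8. The forecaster reasoned that so costly a product should put the transition state late, with the hydrogen molecule largely assembled. The forecaster pictured the oxygen swinging onto C7 only on the descent, so that the path would run in two stages.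

Now we walk the path itself. Two conventions before anything else: unless something else is named, an energy here is an electronic energy at B3LYP-D3(BJ)/def2-SVP in the gas phase, and a barrier is counted from the minimum at the reactant end of the path. Also, the bond orders are of Wiberg's kind, in the IAO basis and the charges are IAO charges.

Look at the two hydrogens near the top of the climb, and at how far apart O6 and C7 still stand: at 25% of the stretch of the path in which the bonds change the electronic energy at B3LYP-D3(BJ)/def2-SVP in the gas phase is 88.8 kcal/mol above the minimum at the reactant end of the path, with H8-H7 at 0.92 Å (bond order 0.56), O6-C7 at 2.19 Å (0.18), C7-H7 at 1.81 Å (0.26), N8-H8 at 1.53 Å (0.30). As for where the summit is, the transition state lies at 30% of the stretch of the path in which the bonds change. On its character, the blind forecast that the transition state would be late holds: judged by how far the bond changes have come, the transition state is late.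

For the height of the summit the calculation gives a barrier in electronic energy above the minimum at the reactant end of the path at B3LYP-D3(BJ)/def2-SVP in the gas phase that comes to 89.9 kcal/mol. A single-point refinement on the same geometry yields a barrier in electronic energy above the minimum at the reactant end of the path at ωB97M-V/def2-TZVP//B3LYP-D3(BJ)/def2-SVP in the gas phase that comes to 95.0 kcal/mol. Set against the path's own value, the blind forecast of 95.0 kcal/mol for the barrier in electronic energy above the minimum at the reactant end of the path at B3LYP-D3(BJ)/def2-SVP in the gas phase lies 5.1 kcal/mol over the calculated value.

Next, keep your eye on the ring closure and on the departing hydrogen molecule near the product end: at 97% of the stretch of the path in which the bonds change the electronic energy at B3LYP-D3(BJ)/def2-SVP in the gas phase is 74.7 kcal/mol above the minimum at the reactant end of the path, with H8-H7 at 0.76 Å (bond order 0.97), O6-C7 at 1.74 Å (0.64), C7-H7 at 3.05 Å (0.00), N8-H8 at 2.39 Å (0.02).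

That brings us to your question about sequence. For the hydrogen molecule and the ring bond, along the path H8-H7 changes before O6-C7. The same comparison for the bond at carbon: along the path O6-C7 lags behind C7-H7. For the two bonds to hydrogen that break, the blind forecast that C7-H7 would change before N8-H8 along the path stays open: the calculation does not settle it. The forecast that the path would run in two stages does not hold: the path has a single stage.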